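What can be read off the drawings before anything is computed? Two ketenes meet one aldehyde, `CC(C)(C)OC[CH:1]=[O:6]`. In `O=[C:3]=[CH:5]Br` the terminal carbon C5 carries a bromine atom, and in `C[CH:5]=[C:3]=O` that very carbon carries a methyl group. Everything else is identical in the two members, the tert-butoxy side chain of the aldehyde included. Each product is drawn with a four-membered ring. The bonds to watch are C5-C1, which forms, and C3-O6, which forms as well. C3 is the central ketene carbon and O6 the aldehyde oxygen. The varied group sits directly on an atom that gains a bond, one atom away from C3.

What should a bromine do there that a methyl group would not? The forecaster reasoned that O6 would attack C3 and that negative charge would collect on C5. The forecaster expected bromine to stabilise this charge and to make C3 a better electrophile. A methyl group should do the opposite by pushing electron density toward C5. The forecaster concluded that the bromo member would have the lower barrier and expected a gap of a definite size between the two.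

The level is ωB97M-V/def2-TZVP//B3LYP-D3(BJ)/def2-SVP in the gas phase and the energies are given in electronic energy, unless something else is named; a barrier is counted from the separated molecules. On the direction: the blind forecast that the bromo member would have the lower barrier holds: the barrier in electronic energy above the separated molecules at ωB97M-V/def2-TZVP//B3LYP-D3(BJ)/def2-SVP in the gas phase for the bromo member, 18.9 kcal/mol, is lower than that for the methyl member, 23.5 kcal/mol. The blind forecast of 4.0 kcal/mol for the gap by which the bromo member would lie below the other, both barriers taken in electronic energy above the separated molecules at ωB97M-V/def2-TZVP//B3LYP-D3(BJ)/def2-SVP in the gas phase, came out 0.6 kcal/mol too small, which counts as a hit. How wide is that gap, read from one member to the other? The barrier in electronic energy above the separated molecules at ωB97M-V/def2-TZVP//B3LYP-D3(BJ)/def2-SVP in the gas phase of the methyl member lies 4.6 kcal/mol above that of the bromo member.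

A sceptic now wants to see the transition states themselves, one member beside the other. By bond order is meant the Wiberg bond order in the IAO basis, by charge the IAO charge, at B3LYP-D3(BJ)/def2-SVP. The group was changed on C5, and the search begins at that atom. What charge does C5 carry at each saddle point? The charge on C5 at the transition state of the methyl member, -0.29 e, is more positive than that at the transition state of the bromo member, -0.40 e.

One atom is not yet the whole reaction. Has C5-C1 or C3-O6 come further in one member than in the other, do the charges on C3, C1 and O6 part ways, and how evenly do the bonds change? The two members are about the same in the mean share of their change in bond order that the two forming bonds have made, the charge on C3, the charge on C1, the charge on O6 and the synchronicity, all at the transition state. Where does each saddle point stand on the path between the starting molecules and the product? The transition state is central in both members.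

Then the far end of the step has to be known: what energy separates the ring product from the starting molecules in each member? The reaction energy in electronic energy between the separate, relaxed molecules of the two sides at ωB97M-V/def2-TZVP//B3LYP-D3(BJ)/def2-SVP in the gas phase for the bromo member, -39.8 kcal/mol, is lower than that for the methyl member, -36.7 kcal/mol. One question remains: how far does the gap between the barriers hang on the method? The barrier in electronic energy above the separated molecules at B3LYP-D3(BJ)/def2-SVP in the gas phase for the bromo member, 14.0 kcal/mol, is lower than that for the methyl member, 18.6 kcal/mol.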